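`[Pd+:4]<-1(<-[P:1](c2c([P:2]1(C)C)cccc2)(C)C)[C@H:5](C(OC)=O)[CH2:6]c1c(c(ccc1)O[C@H](C1CCNCC1)c1ccccc1)C`

Look first at what stays put on both sides of the step: P1 and P2 remain on Pd4, the methyl ester remains on C5, and the aryl ring, with its methyl group and its ether side chain, remains on C6. Here is the step: `[Pd+:4]<-1(<-[P:1](c2c([P:2]1(C)C)cccc2)(C)C)[C@H:5](C(OC)=O)[CH2:6]c1c(c(ccc1)O[C@H](C1CCNCC1)c1ccccc1)C>>[PdH+:4]<-1<-2(<-[CH:6](c3c(c(ccc3)O[C@@H](c3ccccc3)C3CCNCC3)C)=[CH:5]1C(OC)=O)<-[P:2](C)(C)c1c(cccc1)[P:1]2(C)C`. The change drawn is a beta-hydride elimination at cationic palladium. An arrow in the drawing marks a ligand atom that lends electrons to the metal, and neighbouring carbons with arrows are held side-on as one unit. The coordinates and energies rest on OrbMol v2, which is a neural network potential. As drawn, Pd4-H6 forms, and C6-H6 breaks; C6 joins Pd4 as part of the bound alkene. What sits on the metal? In the starting complex Pd4 bears bis(dimethylphosphino)benzene. And where is the hydrogen before it moves? The drawing leaves it out, but at the start H6 and C6 are already held by Pd4, an agostic contact. On Pd4, C5 lies opposite P2 at the start and the former H6 opposite P1 at the end, and no rearranged form was examined. The system carries a single positive charge overall, and no counterion was included.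

The forecaster, given the drawing, the kind of step and a note on the starting form, and no number, reasoned that the start already lay far along the path: H6 and C6 both touched Pd4, no ligand had to leave first, and only a short slide of H6 from C6 to the cationic metal remained, with C5 and C6 tightening toward a double bond. The rigid, strongly donating chelate held the square plane and, in the forecaster's view, made the metal rich enough to accept the hydride readily. The positive charge strengthened the agostic contact, which stabilised the start and kept the barrier from vanishing. C6 was benzylic, and the forecaster counted on conjugation with the aryl ring to help the growing alkene, even with the ortho methyl twisting that ring somewhat. The forecaster mistakenly held that the ester on C5 weakened the metal-alkyl bond and so favoured leaving the alkyl form (an ester on the metal-bound carbon usually stabilises that form), yet noted that it also made the new alkene a poorer donor. A hydride opposite a phosphorus looked costly, and the disubstituted, electron-poor alkene seemed only moderately held, though back-donation from the metal helped. All this pointed to a small barrier, a product slightly uphill, and a slightly late saddle point with the hydride almost formed.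

How far did the hydrogen travel, then? C6-H6 is 1.20 Å in the first minimum and 1.74 Å at the transition state. The guess for C6-H6 in the transition state, 1.48 Å, ended up 0.26 Å too short. Pd4-H6 runs from 1.59 Å at the transition state to 1.57 Å in the second minimum. For Pd4-H6 at the transition state the guess stood at 1.63 Å, 0.04 Å too long. What about the carbons you watched tighten? C5-C6 reads 1.41 Å in the transition structure, against 1.49 Å in the first minimum and 1.37 Å in the second minimum. Pd4-C5 is 2.17 Å at the saddle, against 2.06 Å in the first minimum and 2.27 Å in the second minimum. In the first minimum Pd4-C6 is 2.34 Å, at the transition state 2.30 Å. At the end the two groups on the bound alkene stand on opposite sides of the double bond. And the chelate? At the transition state Pd4-P1 measures 2.31 Å; it is 2.24 Å in the first minimum and 2.34 Å in the second minimum. Pd4-P2 passes from 2.32 Å in the first minimum to 2.26 Å in the transition structure and to 2.22 Å in the second minimum. At the saddle point the angle P2-Pd4-H6 is 89°, in the second minimum 78°. OrbMol v2 imitates ωB97M-V/def2-TZVPD; a small network taught at this level on similar steps corrected its electronic energies. Zero-point energy is not part of the electronic energies, and a hydrogen moves in this step. Barriers start from the starting minimum, as gas-phase electronic energy. The path crosses a saddle point 5.1 kcal/mol above the start. The barrier comes from one initial conformer. The forecast of 5.5 kcal/mol for the barrier ended up 0.4 kcal/mol too high. Where does it come to rest? The step ends 3.5 kcal/mol above its start. The forecast of 3.5 kcal/mol for end minus start met the computed value. One barrier of the step, forward or back, is near the error of the method.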